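`N#CC[C@H:9]1[CH2:2][O:7][C:8]1=O`

A cyanomethyl group sits on C9 of the reactant `N#CC[C@H:9]1[CH2:2][O:7][C:8]1=O`, next to the lactone carbonyl carbon C8, and the neighbour of C9 on the other side, C2, is an unsubstituted methylene carbon. C9 also carries a hydrogen and is the only stereocentre drawn. The ring oxygen O7 links C2 to C8, which closes a ring of four atoms. The product side consists of the ketene `N#CC[CH:9]=[C:8]=O` and formaldehyde `[CH2:2]=[O:7]`. As drawn, from left to right, this step is a [2+2] cycloreversion of a beta-lactone to a ketene and a carbonyl compound. Two ring bonds break, C9-C2 and O7-C8, so the reactant separates into two molecules. No new bond joins atoms that are unbonded in the reactant. C9-C8 rises to a double bond, and C8, already double-bonded to its oxygen, becomes the central carbon of the ketene. C2-O7 rises to a double bond, and these two atoms make up the formaldehyde. C9 becomes a doubly bonded carbon bearing the cyanomethyl group, and the ketene has no stereocentre. Each reaction energy is the difference between the separate, relaxed molecules of the two sides: what the product side has, less what the reactant side has; in this class one molecule becomes two; the geometries, the harmonic frequencies and the energies all come from one level, B3LYP-D3(BJ)/def2-SVP in the gas phase; 298.15 K, every species an ideal gas at 1 atm. A correction of -17.6 kcal/mol leads from this step's reaction energy of 38.0 kcal/mol in electronic energy to 20.4 kcal/mol in free energy. By itself the entropy term is -13.4 kcal/mol: each of the two products has translation and rotation of its own, where the one reactant had a single share; zero-point energy and thermal enthalpy make up the other -4.2 kcal/mol of the correction. Leaving the class aside and counting all 8,144 computed steps in which one molecule becomes two, none larger than 24 non-hydrogen atoms, -15.1 kcal/mol is the median correction, and from -17.1 kcal/mol to -13.3 kcal/mol lie four in five; where no class is known, take 15.1 kcal/mol off the electronic reaction energy and keep a margin of 2.0 kcal/mol. That margin comes from the steps counted, most of which lose a small molecule, and does not hold for every class: many steps that split a molecule take off about 18 kcal/mol. In this one class 167 steps are counted: median correction -17.5 kcal/mol, four fifths of them between -18.4 kcal/mol and -16.9 kcal/mol; this step lies inside that range. The class's rule gives a further step's reaction energy in free energy as its electronic reaction energy less 17.5 kcal/mol, give or take 0.9 kcal/mol, that range's farthest reach from its median; the two margins come from how far the corrections scatter; the error of the level itself is in neither. The coarser rule, worked on this step, gives 22.9 kcal/mol where the calculation has 20.4 kcal/mol: 2.5 kcal/mol apart, outside the coarser rule's margin of 2.0 kcal/mol. The class's rule yields 38.0 kcal/mol less 17.5 kcal/mol, that is 20.5 kcal/mol, and leaves 0.1 kcal/mol to the computed 20.4 kcal/mol: inside the class's margin of 0.9 kcal/mol; on this step the class's rule is the closer of the two.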